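The question is how the chair and the boat transition states of the rearrangement `COc1cccc([C:1]([O:5][CH2:7][CH:4]=[CH2:9])=[CH2:6])c1>>COc1cccc([C:1](=[O:5])[CH2:6][CH2:9][CH:4]=[CH2:7])c1` compare, and in what their geometries differ.

The reactant is `COc1cccc([C:1]([O:5][CH2:7][CH:4]=[CH2:9])=[CH2:6])c1`. C1 carries three things: O5, the methylene end C6 joined by a double bond, and an aryl ring with a methoxy group meta to the point of attachment. O5 leads on to the methylene carbon C7, and C7 to C4, which is joined by a double bond to the methylene end C9. Apart from the chain itself, C4, C6, C7 and C9 bear hydrogen alone; the aryl ring on C1 is the one substituent. Read from end to end, the chain runs C6, C1, O5, C7, C4, C9.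

C6-C9 forms and O5-C7 breaks. C1-O5 rises to a double bond and C7-C4 rises to a double bond, while C6-C1 drops to a single bond and C4-C9 drops to a single bond. The product is the ketone `[CH2:7]=[CH:4][CH2:9][CH2:6][C:1](=[O:5])c1cccc(OC)c1`, with the aryl ring on the carbonyl carbon C1 and a terminal double bond between C4 and C7.

Both paths make and break these same bonds, from the same reactant to the same product. The six reacting atoms form a ring at the transition state, and the paths go by the shape of that ring: chair on one, boat on the other, with the atoms lying roughly as in the chair or the boat form of cyclohexane.

The forecaster reasoned that the two allylic fragments would be staggered in the chair, and that the boat would put the hydrogens on C6 and C9 in eclipsed positions. It argued that the aryl group on C1 would conjugate with the developing carbonyl roughly equally in both shapes. The forecaster judged that no substituent on C4 or C9 would make the boat competitive. The forecaster expected that the chair path would lie below the boat path, by a gap typical of an unsubstituted parent system.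

Unless something else is named, an energy here is an electronic energy at ωB97M-V/def2-TZVP on geometries from B3LYP-D3(BJ)/def2-SVP in the gas phase and a barrier is counted from the reactant at its lowest located minimum. On the order of the two barriers, the blind forecast that the chair path would have the lower barrier holds: the barrier in electronic energy above the reactant at its lowest located minimum at ωB97M-V/def2-TZVP//B3LYP-D3(BJ)/def2-SVP in the gas phase on the boat path, 33.8 kcal/mol, is higher than that on the chair path, 29.5 kcal/mol. The blind forecast of 5.0 kcal/mol for the gap by which the chair path would lie below the other, both barriers taken in electronic energy above the reactant at its lowest located minimum at ωB97M-V/def2-TZVP//B3LYP-D3(BJ)/def2-SVP in the gas phase, came out 0.7 kcal/mol too large, which counts as a hit. For the pair itself, the barrier in electronic energy above the reactant at its lowest located minimum at ωB97M-V/def2-TZVP//B3LYP-D3(BJ)/def2-SVP in the gas phase of the boat path lies 4.3 kcal/mol above that of the chair path, and the chair path is favoured over the boat path, of the paths computed. As for the end point, the reaction energy in electronic energy between the reactant and the product, each at its lowest located minimum at ωB97M-V/def2-TZVP//B3LYP-D3(BJ)/def2-SVP in the gas phase on the chair path, -21.7 kcal/mol, and that on the boat path, -21.7 kcal/mol, are about the same.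

The next question is the geometry of the two saddle points. The charges are IAO charges and the bond orders are of Wiberg's kind, in the IAO basis, at B3LYP-D3(BJ)/def2-SVP. For the new carbon-carbon bond, C6-C9 at the boat transition state, 2.40 Å, is longer than that bond at the chair transition state, 2.31 Å. For the breaking carbon-oxygen bond, O5-C7 at the chair transition state, 1.87 Å, is shorter than that bond at the boat transition state, 1.93 Å. Within the boat geometry, at the boat transition state, C6-C9 is less advanced than O5-C7. On the position of the saddle point along the path, the transition state is central in both paths. Turning to the atoms at the ends of the two changing bonds, the two paths are about the same in the charge on C6, the charge on O5, the charge on C7 and the charge on C9, all at the transition state.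

The geometry optimisation carries its own pair of barriers: the barrier in electronic energy above the reactant at its lowest located minimum at B3LYP-D3(BJ)/def2-SVP in the gas phase on the chair path, 24.4 kcal/mol, is lower than that on the boat path, 27.7 kcal/mol.

Does the C6-C9 distance at the transition state go along with the barrier here?

In this pair the lower barrier in electronic energy above the reactant at its lowest located minimum at ωB97M-V/def2-TZVP//B3LYP-D3(BJ)/def2-SVP in the gas phase goes with the shorter C6-C9 distance at the transition state.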